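Student: Looking only at the structures, how high is the barrier for this fragmentation, and how far have the bonds come at the saddle point?

Let me begin where a forecaster began who had seen nothing but the drawings. The reactant is `C[CH:4]([C:2](=O)O)[C:1](=O)[O:8]O`, and the products are `C[CH:4]=[C:1]=O` and `O=[C:2](O)[O:8]O`. Read off the labels: C4 carries a methyl group, the carboxyl carbon C2 and the acyl carbon C1. C1 in turn is bonded to O8, the inner oxygen of the hydroperoxy group. Between reactant and products C2-O8 forms, C4-C2 breaks and C1-O8 breaks, and C4-C1 rises to a double bond. The reacting atoms C1, C4, C2 and O8 close a ring of four atoms at the transition state.

The forecaster thought at once of a four-centre exchange of two single bonds. It reasoned that orbital overlap in such a ring would be poor. It reasoned further that no hydrogen transfer would ease the exchange. The forecaster also argued that the products should lie high in energy, since one of them is a cumulene and a strong carbon-carbon bond would be given up. The cost of the ring on top of that energy difference should, the forecaster concluded, make the barrier high. For the geometry, the forecaster inferred that a step with such an energy difference should have a transition state that looks like the products. Both breaking bonds were expected to be substantially stretched. The forecaster judged the hydroperoxy group to be a fair leaving group and expected C1 to straighten toward the ketene. The forecaster thought that the carbon-carbon cleavage would have to be well advanced, with C4-C2 guessed to be the more stretched of the two breaking bonds.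

Bond orders (Wiberg, IAO basis) and IAO charges are ours, at B3LYP-D3(BJ)/def2-SVP on the geometries of the RGD1 data set. The saddle point and the energies are that set's own: electronic energies at B3LYP-D3/TZVP in the gas phase, each side as the set optimised it, each molecule on its own. The set assigned the saddle point to this reaction with a trained classifier, and it reports no path followed from it at a DFT level.

Take the geometry of the ring, bond by bond. In the optimised saddle point we find C4-C2 measuring 1.72 Å at the transition state. For this carbon-carbon bond, the forecast of 2.10 Å for C4-C2 was 0.38 Å too long. The acyl carbon-oxygen bond comes next, and here the structure has C1-O8 measuring 2.28 Å. The forecast of 2.00 Å for C1-O8 was 0.28 Å too short. The new bond of the ring appears with C2-O8 measuring 1.52 Å.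

The bond orders describe the same picture in another currency. The two breaking bonds can be set side by side: the bond order of C1-O8 at the transition state, 0.13, is smaller than that of C4-C2, 0.62. The forming bond carries a C2-O8 bond order of 0.74 at the transition state, and the bond between the two ketene carbons shows a C4-C1 bond order of 1.21.

How far has each bond come, as a share of its whole change between reactant and products? On the breaking pair: C1-O8 stands at 88% of its change in bond order, and C4-C2 stands at 34% of its change in bond order. For the forming bond, C2-O8 stands at 71% of its change in bond order. At the transition state, C4-C2 is less advanced than C2-O8. Averaging gives one figure for the whole ring: the three forming and breaking bonds have made 64% of their change in bond order on average at the transition state. As to where the saddle point stands between the two sides, the blind forecast that the transition state would be late holds: the saddle point is late.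

Now the energies, which answer the first part of your question. The two sides differ by a reaction energy of 34.6 kcal/mol. For the back reaction, methylketene and the peroxy acid face a 28.8 kcal/mol reverse barrier above the separate products. In the forward direction the calculation finds a barrier of 63.5 kcal/mol above the reactant. Set against that figure, the blind forecast of 70.0 kcal/mol for the barrier was 6.5 kcal/mol too high.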